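`[CH2:4]=[S+:6][O-:5].C[C:1]#[C:3]c1cccc(C#N)c1`

I start with what is drawn. C1 carries a methyl group. C3 carries an aryl ring with a cyano group in the meta position. C4 is a methylene end bound to S6, and S6 bears O5. The step as drawn: `[CH2:4]=[S+:6][O-:5].C[C:1]#[C:3]c1cccc(C#N)c1>>C[C:1]1=[C:3](c2cccc(C#N)c2)[O:5][S:6][CH2:4]1`. As drawn, from left to right, this step is a 1,3-dipolar cycloaddition of a sulfine (a thiocarbonyl oxide) to an alkyne. I read off the new bonds. C4-C1 forms. O5-C3 forms. C4-S6 drops to a single bond, and C1-C3 drops from a triple to a double bond. The product has a ring of five atoms, with O5 bound to S6.

How high should the climb be? The forecaster reasoned that an alkyne with two substituents would react less readily than a terminal one. It thought the methyl group on C1 would stand in the way of the incoming carbon. The forecaster judged the sulfine a mild dipole. The barrier should then sit above that of a simple terminal alkyne.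

And the energy of the whole step? The forecaster reasoned that swapping pi bonds for two new sigma bonds would be strongly favorable. It expected the weak sulfur-oxygen single bond to give some of that back.

Now I turn to the calculation. What follows is electronic energy at ωB97M-V/def2-TZVP on geometries from B3LYP-D3(BJ)/def2-SVP in the gas phase wherever nothing else is named, with each barrier counted from the separated molecules. I begin with the bare electronic energy. The calculation gives a barrier of 23.4 kcal/mol in electronic energy above the separated molecules at ωB97M-V/def2-TZVP//B3LYP-D3(BJ)/def2-SVP in the gas phase. The blind forecast of 20.0 kcal/mol for the barrier in electronic energy above the separated molecules at ωB97M-V/def2-TZVP//B3LYP-D3(BJ)/def2-SVP in the gas phase was 3.4 kcal/mol too low.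

Next I have a barrier of 24.6 kcal/mol in electronic energy with zero-point energy above the separated molecules at ωB97M-V/def2-TZVP//B3LYP-D3(BJ)/def2-SVP in the gas phase. For enthalpy the figure is a barrier of 24.1 kcal/mol in enthalpy above the separated molecules at ωB97M-V/def2-TZVP//B3LYP-D3(BJ)/def2-SVP in the gas phase. The quantity that governs the rate is the difference between the saddle point and the chosen starting point once thermal motion and entropy are both counted. For this step I find a barrier of 36.9 kcal/mol in free energy (harmonic, 1 atm) above the separated molecules at ωB97M-V/def2-TZVP//B3LYP-D3(BJ)/def2-SVP in the gas phase. The treatment of the low modes brings a barrier of 37.5 kcal/mol in free energy (low modes after Grimme, 1 atm) above the separated molecules at ωB97M-V/def2-TZVP//B3LYP-D3(BJ)/def2-SVP in the gas phase. A change of standard state brings a barrier of 35.0 kcal/mol in free energy (harmonic, 1 M) above the separated molecules at ωB97M-V/def2-TZVP//B3LYP-D3(BJ)/def2-SVP in the gas phase. With both changes I have a barrier of 35.6 kcal/mol in free energy (low modes after Grimme, 1 M) above the separated molecules at ωB97M-V/def2-TZVP//B3LYP-D3(BJ)/def2-SVP in the gas phase.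

Where do I count from? So far the zero has been the separated molecules. The two partners can also form a complex, and that is a second zero. From there the calculation has a barrier of 27.3 kcal/mol in electronic energy above the complex of the two partners at ωB97M-V/def2-TZVP//B3LYP-D3(BJ)/def2-SVP in the gas phase. The same zero in free energy gives a barrier of 31.4 kcal/mol in free energy (harmonic, 1 atm) above the complex of the two partners at ωB97M-V/def2-TZVP//B3LYP-D3(BJ)/def2-SVP in the gas phase. Counted from the complex of the two partners the barrier in electronic energy at B3LYP-D3(BJ)/def2-SVP in the gas phase is 7.4 kcal/mol higher than counted from the separated molecules. Keep basis-set superposition in mind: with a double-zeta basis, partners that sit close use each other's basis functions, so the complex and the saddle point both come out a few kcal/mol too low relative to the separated molecules.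

Now where the step leads. The blind forecast of -37.0 kcal/mol for the reaction energy in electronic energy between the separate, relaxed molecules of the two sides at ωB97M-V/def2-TZVP//B3LYP-D3(BJ)/def2-SVP in the gas phase was 12.4 kcal/mol too high. The step has a reaction energy in electronic energy between the separate, relaxed molecules of the two sides at ωB97M-V/def2-TZVP//B3LYP-D3(BJ)/def2-SVP in the gas phase that comes to -49.4 kcal/mol. The path ends with a reaction energy in electronic energy between the minima at the two ends of the path at ωB97M-V/def2-TZVP//B3LYP-D3(BJ)/def2-SVP in the gas phase that comes to -45.2 kcal/mol. I also note a reaction energy in electronic energy between the minima at the two ends of the path at B3LYP-D3(BJ)/def2-SVP in the gas phase that comes to -53.7 kcal/mol.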